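`CC(=O)OC[C:7]1=[CH:3][CH:5]=[CH:2][C@@H:1]1[SiH3:4]`

The reactant is built on a five-membered carbon ring with one saturated ring atom. That atom is C1, and it bears the silyl group, whose silicon is labelled Si4, and one hydrogen. C1 has two ring neighbours, C2 and C7. C7 carries no hydrogen; its substituent is the acetoxymethyl group, a methylene attached to the oxygen of an ester group. C2 carries only a hydrogen, and so do the remaining ring atoms C5 and C3. As drawn, the double bonds of the ring are C7-C3 and C5-C2, linked through the single bond C3-C5. The silyl group therefore stands directly next to the one ring carbon that holds a substituent.

The step as drawn is `CC(=O)OC[C:7]1=[CH:3][CH:5]=[CH:2][C@@H:1]1[SiH3:4]>>CC(=O)OC[C@@:7]1([SiH3:4])[CH:3]=[CH:5][CH:2]=[CH:1]1`. Across the arrow, the silyl group has moved from C1 to C7, the neighbouring ring atom. C7 is now the saturated ring atom and bears both the silyl group and the acetoxymethyl group, while C1 keeps its hydrogen and joins the double bonds of the ring. C1 and C7 stay joined by a single bond on both sides. One bond forms and one breaks: the new bond is Si4-C7, and Si4-C1 is lost. The ring double bonds are redrawn in the same step, so C1-C2 and C3-C5 rise to double bonds, while C7-C3 and C5-C2 drop to single bonds. The step drawn here, read from left to right, is a [1,5]-sigmatropic shift of a silyl group around a cyclopentadiene ring.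

The forecaster reasoned that a large and polarizable silicon with low-lying empty orbitals would bridge two carbons comfortably. The silyl group should then sit roughly symmetrically above the edge between C1 and C7 in a three-centre arrangement. The pi system of the ring should be delocalized over all five carbons in that arrangement. The forecaster concluded that the shift would be a single event in one stage, with one transition state and no intermediate. The forecaster expected Si4-C1 to lengthen while Si4-C7 built up at the same rate, with neither bond change leading the other. The forecaster judged the acetoxymethyl group to be close to an alkyl group in its electronic effect; the two ends of the step should then be nearly balanced in energy. The forecaster expected the transition state about midway along the path for that reason. The forecaster reasoned that a long, weak silicon-carbon bond and good overlap with the diene would keep the shift easy, and it guessed a figure for the barrier from that.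

Energies and bond orders now come in. Energies are given in electronic energy at B3LYP-D3(BJ)/def2-SVP in the gas phase, unless something else is named, and a barrier is counted from the minimum at the reactant end of the path. Charges are IAO charges and bond orders are Wiberg bond orders in the IAO basis. On the climb, the atoms to watch are Si4 and the two ring carbons C1 and C7. At 25% of the stretch of the path in which the bonds change the electronic energy at B3LYP-D3(BJ)/def2-SVP in the gas phase is 9.4 kcal/mol above the minimum at the reactant end of the path, with Si4-C7 at 2.42 Å (bond order 0.14), Si4-C1 at 1.99 Å (0.69).

The next question is the saddle point: where on the path does it stand? The transition state comes at 53% of the stretch of the path in which the bonds change. As for its place, the blind forecast that the transition state would be central holds: judged by how far the bond changes have come, the transition state is central. How high is it? The calculation gives a barrier of 16.5 kcal/mol in electronic energy above the minimum at the reactant end of the path at B3LYP-D3(BJ)/def2-SVP in the gas phase. Beside it stands a barrier of 14.5 kcal/mol in electronic energy above the minimum at the reactant end of the path at ωB97M-V/def2-TZVP//B3LYP-D3(BJ)/def2-SVP in the gas phase. The blind forecast of 15.0 kcal/mol for the barrier in electronic energy above the minimum at the reactant end of the path at B3LYP-D3(BJ)/def2-SVP in the gas phase came out 1.5 kcal/mol too low, which counts as a hit. Now the shape of the path. The blind forecast that the path would run in one stage holds: the path has a single stage.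

Do the two bonds at silicon change together or one after the other? Each bond can be followed along the stretch on its own. Si4-C1 reaches half of its change at 50% of the stretch of the path in which the bonds change, and Si4-C7 reaches half of its change at 51% of that stretch. The blind forecast that the two bonds would change together along the path is left without a verdict here.

Past the transition state, the same two bonds at silicon remain what to look at. At 97% of the stretch of the path in which the bonds change the electronic energy at B3LYP-D3(BJ)/def2-SVP in the gas phase is 9.6 kcal/mol above the minimum at the reactant end of the path, with Si4-C7 at 1.97 Å (bond order 0.74), Si4-C1 at 2.58 Å (0.08). The point at 97% of that stretch is not the path's end: its energy stands 6.0 kcal/mol above the minimum at the product end of the path. The calculation gives a 3.6 kcal/mol reaction energy in electronic energy between the minima at the two ends of the path at B3LYP-D3(BJ)/def2-SVP in the gas phase.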